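We start with what is drawn: `C/[C:4](=[N:8]\C1CC1)[N-:2][N+:7]#[C:5]c1ccco1>>C[c:4]1[n:8](C2CC2)[c:5](-c2ccco2)[n:7][n:2]1`. C4 carries a methyl group, N8 carries a cyclopropyl ring, and C5 carries a furan ring, joined through the carbon next to the ring oxygen. N2 bears the formal negative charge and N7 the formal positive one. C4 is double-bonded to N8 and single-bonded to N2, while C5 is triple-bonded to N7. The chain runs from N8 through C4, N2 and N7 to C5, and the new bond C5-N8 closes it on itself. Around the new ring, N2-C4 gains double-bond character, C5-N7 drops from a triple to a double bond and C4-N8 drops to a single bond. The product is drawn with a five-membered ring of three nitrogen atoms and two carbon atoms.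

As drawn, from left to right, this step is a ring closure of an N-imidoyl nitrile imine to a 4H-1,2,4-triazole.

How high is the barrier to this closure? And what becomes of that number when we change the kind of energy, the level or the medium?

For our starting point, energies are given in electronic energy at ωB97M-V/def2-TZVP//B3LYP-D3(BJ)/def2-SVP in the gas phase and a barrier is counted from the minimum at the reactant end of the path, unless something else is named. The closure then shows a 2.5 kcal/mol barrier in electronic energy above the minimum at the reactant end of the path at ωB97M-V/def2-TZVP//B3LYP-D3(BJ)/def2-SVP in the gas phase.

Let us walk through the kinds of energy on the same saddle point. Zero-point energy comes in with a 2.0 kcal/mol barrier in electronic energy with zero-point energy above the minimum at the reactant end of the path at ωB97M-V/def2-TZVP//B3LYP-D3(BJ)/def2-SVP in the gas phase. Next on the board we write a 1.5 kcal/mol barrier in enthalpy above the minimum at the reactant end of the path at ωB97M-V/def2-TZVP//B3LYP-D3(BJ)/def2-SVP in the gas phase.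

The free energy of activation is the difference in Gibbs energy between the saddle point and the starting minimum, the quantity that enters a rate constant.

Here the closure has a 3.3 kcal/mol barrier in free energy (harmonic, 1 atm) above the minimum at the reactant end of the path at ωB97M-V/def2-TZVP//B3LYP-D3(BJ)/def2-SVP in the gas phase. Changing the treatment of the low modes, we write a 2.8 kcal/mol barrier in free energy (low modes after Grimme, 1 atm) above the minimum at the reactant end of the path at ωB97M-V/def2-TZVP//B3LYP-D3(BJ)/def2-SVP in the gas phase. Switching the standard state, we write a 3.3 kcal/mol barrier in free energy (harmonic, 1 M) above the minimum at the reactant end of the path at ωB97M-V/def2-TZVP//B3LYP-D3(BJ)/def2-SVP in the gas phase. With both changes in place, the closure has a 2.8 kcal/mol barrier in free energy (low modes after Grimme, 1 M) above the minimum at the reactant end of the path at ωB97M-V/def2-TZVP//B3LYP-D3(BJ)/def2-SVP in the gas phase.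

We can make one such comparison with the functional that produced the geometries. At B3LYP-D3(BJ)/def2-SVP in the gas phase, free energy (low modes after Grimme, 1 M) in place of electronic energy moves the barrier, counted from the minimum at the reactant end of the path, by 0.3 kcal/mol: the two values count as about the same.

Now we turn to the level of theory. Keeping the structures of the saddle point and of the minima on both sides as B3LYP-D3(BJ)/def2-SVP gave them, the barrier in electronic energy above the minimum at the reactant end of the path in the gas phase is 3.7 kcal/mol at B3LYP-D3(BJ)/def2-SVP, 3.6 kcal/mol at B3LYP-D3(BJ)/def2-TZVP, 4.0 kcal/mol at PBE0-D3(BJ)/def2-SVP, 3.7 kcal/mol at PBE0-D3(BJ)/def2-TZVP and 2.5 kcal/mol at ωB97M-V/def2-TZVP. Set against the geometry's own level, from B3LYP-D3(BJ)/def2-SVP to B3LYP-D3(BJ)/def2-TZVP//B3LYP-D3(BJ)/def2-SVP the barrier, counted from the minimum at the reactant end of the path, moves by 0.1 kcal/mol: the two values count as about the same; both barriers are in electronic energy in the gas phase. With a change of functional, from B3LYP-D3(BJ)/def2-SVP to PBE0-D3(BJ)/def2-SVP//B3LYP-D3(BJ)/def2-SVP the barrier, counted from the minimum at the reactant end of the path, moves by 0.3 kcal/mol: the two values count as about the same; both barriers are in electronic energy in the gas phase. With both changes, from B3LYP-D3(BJ)/def2-SVP to PBE0-D3(BJ)/def2-TZVP//B3LYP-D3(BJ)/def2-SVP the barrier, counted from the minimum at the reactant end of the path, moves by 0.0 kcal/mol: the two values count as about the same; both barriers are in electronic energy in the gas phase.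

The continuum solvents come last. The barrier, counted from the minimum at the reactant end of the path, moves by 0.6 kcal/mol on the way from the gas phase into a conductor-like polarizable continuum model of acetonitrile, at B3LYP-D3(BJ)/def2-SVP, in electronic energy: the two values count as about the same. Then the barrier, counted from the minimum at the reactant end of the path, moves by 0.5 kcal/mol on the way from the gas phase into the SMD (solvation model based on density) continuum model of acetonitrile, at B3LYP-D3(BJ)/def2-SVP, in electronic energy: the two values count as about the same. For the second solvent, the barrier, counted from the minimum at the reactant end of the path, moves by 0.3 kcal/mol on the way from the gas phase into a conductor-like polarizable continuum model of toluene, at B3LYP-D3(BJ)/def2-SVP, in electronic energy: the two values count as about the same. Then the barrier, counted from the minimum at the reactant end of the path, moves by 0.1 kcal/mol on the way from the gas phase into the SMD (solvation model based on density) continuum model of toluene, at B3LYP-D3(BJ)/def2-SVP, in electronic energy: the two values count as about the same.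

Where does the step lead? The closure has a reaction energy of -59.9 kcal/mol in electronic energy between the minima at the two ends of the path at ωB97M-V/def2-TZVP//B3LYP-D3(BJ)/def2-SVP in the gas phase. It also has a reaction energy of -50.8 kcal/mol in electronic energy between the minima at the two ends of the path at B3LYP-D3(BJ)/def2-SVP in the gas phase.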